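One molecule, `CC(C)(C)[C:6]#[N+:9][N-:4]C`, is a chain of three reacting atoms: C6 carries a tert-butyl group, N9 in the middle bears the formal positive charge, and N4 carries a methyl group and the formal negative charge. The other molecule, `CO[CH:8]=[CH2:3]`, has a double bond between C8 and C3. A methoxy group sits on C8, and C3 is a bare methylene end.

Which bonds can form? The ends of the chain, C6 and N4, must each bond to one carbon of the double bond, and there are two ways to pair them. One is the substituted carbon at carbon path, `CC(C)(C)[C:6]#[N+:9][N-:4]C.CO[CH:8]=[CH2:3]>>CO[C@H:8]1[C:6](C(C)(C)C)=[N:9][N:4](C)[CH2:3]1`: C6-C8 forms and N4-C3 forms. The other is the substituted carbon at nitrogen path, `CC(C)(C)[C:6]#[N+:9][N-:4]C.CO[CH:8]=[CH2:3]>>CO[C@@H:8]1[N:4](C)[N:9]=[C:6](C(C)(C)C)[CH2:3]1`: C6-C3 forms and N4-C8 forms. In either product a five-membered ring closes, and the bond between C8 and C3 drops to a single bond. In both products N9 is joined to C6 by a double bond and to N4 by a single bond.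

Which pairing should have the lower barrier? The forecaster reasoned that the oxygen lone pair of the methoxy group would push electron density onto C3. It reasoned that C3 would then be the soft end of the double bond, seeking the most electrophilic site of its partner. The forecaster judged that C6 would be the electron-poor end of the chain, and it thought that N4 would be the electron-rich end. Orbital matching should then pair C3 with C6 and C8 with N4. The forecaster argued that partial positive charge on C8 would be stabilised by the methoxy group. On C3 such a charge would have nothing to hold it. The forecaster reasoned that the tert-butyl group on C6 would reach the bare C3 more readily than the methoxy-bearing C8. The forecaster expected that the substituted carbon at nitrogen path would have the lower barrier, and it guessed how wide the gap would be.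

The level is ωB97M-V/def2-TZVP//B3LYP-D3(BJ)/def2-SVP in the gas phase, the energies are given in electronic energy and a barrier is counted from the separated molecules, unless something else is named. Now the two barriers. The blind forecast that the substituted carbon at nitrogen path would have the lower barrier holds: the barrier in electronic energy above the separated molecules at ωB97M-V/def2-TZVP//B3LYP-D3(BJ)/def2-SVP in the gas phase on the substituted carbon at nitrogen path, 7.1 kcal/mol, is lower than that on the substituted carbon at carbon path, 8.8 kcal/mol. The blind forecast of 4.0 kcal/mol for the gap by which the substituted carbon at nitrogen path would lie below the other, both barriers taken in electronic energy above the separated molecules at ωB97M-V/def2-TZVP//B3LYP-D3(BJ)/def2-SVP in the gas phase, came out 2.3 kcal/mol too large.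

What does the comparison come to? The substituted carbon at nitrogen path is favoured over the substituted carbon at carbon path, of the paths computed. In numbers, the barrier in electronic energy above the separated molecules at ωB97M-V/def2-TZVP//B3LYP-D3(BJ)/def2-SVP in the gas phase of the substituted carbon at carbon path lies 1.7 kcal/mol above that of the substituted carbon at nitrogen path.

What do the two saddle points look like? In each the reacting atoms form a ring of five atoms. One saddle point shows C6-C8 at 2.27 Å and N4-C3 at 2.34 Å at the transition state of the substituted carbon at carbon path, and the other shows C6-C3 at 2.31 Å and N4-C8 at 2.45 Å at the transition state of the substituted carbon at nitrogen path.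

The bond orders are of Wiberg's kind, in the IAO basis, at B3LYP-D3(BJ)/def2-SVP. How far have the forming bonds come by the saddle point? The mean share of their change in bond order that the two forming bonds have made at the transition state of the substituted carbon at nitrogen path, 23%, and that at the transition state of the substituted carbon at carbon path, 28%, are about the same. In the calculation, the transition state is early in both paths.

How evenly do the two forming bonds move on each path? The synchronicity at the transition state of the substituted carbon at carbon path, 0.95, is larger than that at the transition state of the substituted carbon at nitrogen path, 0.85.

Now the products. The reaction energy in electronic energy between the separate, relaxed molecules of the two sides at ωB97M-V/def2-TZVP//B3LYP-D3(BJ)/def2-SVP in the gas phase on the substituted carbon at carbon path, -65.8 kcal/mol, is higher than that on the substituted carbon at nitrogen path, -70.9 kcal/mol.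

One further pair of barriers remains. The barrier in electronic energy above the separated molecules at B3LYP-D3(BJ)/def2-SVP in the gas phase on the substituted carbon at nitrogen path, 2.8 kcal/mol, is lower than that on the substituted carbon at carbon path, 4.6 kcal/mol.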